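At the reactant end of the path there are two molecules, `CC(=O)[N-:4]/[N+:3](C)=[N:8]/C` and `C[CH:1]=[CH2:9]`. The first holds a chain of three nitrogen atoms, running N4, N3, N8. N4 carries the acetyl group and a formal negative charge. N3 carries a methyl group and a formal positive charge, and it is joined to N8 by a double bond. N8 carries the second methyl group. In the second molecule, C1 bears a methyl group and is joined by a double bond to the terminal methylene carbon C9.

The product is `CC(=O)[N:4]1[N:3](C)[N:8](C)[CH2:9][C@@H:1]1C`, a five-membered ring made of N4, N3, N8, C9 and C1. Reading the two drawings side by side, two bonds form: N8-C9 and N4-C1. N8-N3 drops to a single bond, and C9-C1 drops to a single bond. The two formal charges are gone from the product as drawn. The transition state is an endo one, and in it the reacting atoms form a ring of five.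

The drawings leave two matters open. Where on the path does the transition state lie? And do N8-C9 and N4-C1 change together or one after the other?

Following the two new bonds calls for a measure of how much of each is present, and the bond orders are of Wiberg's kind, in the IAO basis and the charges are IAO charges. The energies need a convention as well: what follows is electronic energy at B3LYP-D3(BJ)/def2-SVP in the gas phase wherever nothing else is named, with each barrier counted from the complex of the two partners.

The place to look first is the pair of gaps, N8 to C9 and N4 to C1: at 26% of the stretch of the path in which the bonds change the electronic energy at B3LYP-D3(BJ)/def2-SVP in the gas phase is 9.8 kcal/mol above the complex of the two partners, with N8-C9 at 2.42 Å (bond order 0.15), N4-C1 at 2.44 Å (0.13).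

The next thing to look at is the top of the path. The transition state lies at 47% of the stretch of the path in which the bonds change, and judged by how far the bond changes have come, the transition state is early. This saddle point carries a barrier of 12.8 kcal/mol in electronic energy above the complex of the two partners at B3LYP-D3(BJ)/def2-SVP in the gas phase. Beside it stands a barrier of 16.9 kcal/mol in electronic energy above the complex of the two partners at ωB97M-V/def2-TZVP//B3LYP-D3(BJ)/def2-SVP in the gas phase.

And the two new bonds at this saddle point? At the transition state, N8-C9 and N4-C1 are about equally far along. Across the path as a whole, along the path N8-C9 and N4-C1 change together. Along the path the bonds change in one stage. Each new bond also has its own mark on the stretch: N8-C9 is half changed at 56% of the stretch of the path in which the bonds change, and N4-C1 is half changed at 59% of that stretch.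

What remains to inspect is the five-membered ring at the product end of the stretch. In that ring, at 98% of the stretch of the path in which the bonds change the electronic energy at B3LYP-D3(BJ)/def2-SVP in the gas phase is 23.3 kcal/mol below the complex of the two partners, with N8-C9 at 1.58 Å (bond order 0.94), N4-C1 at 1.61 Å (0.88).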